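Trust nothing that cannot be read off the drawing. At the reactant end of the path, every bond stands as the left side of this reaction shows it: `CO/[CH:7]=[C:6](C(F)(F)F)/[CH:5]=[CH:9]\[CH3:2]>>CO[CH2:7]/[C:6](C(F)(F)F)=[CH:5]\[CH:9]=[CH2:2]`. Read the left side atom by atom. C2 is a methyl carbon, and H2 is one of its three hydrogens. C2 is joined by a single bond to C9, C9 by a double bond to C5, C5 by a single bond to C6, and C6 by a double bond to C7. C9 and C5 each bear one hydrogen. C6 carries the trifluoromethyl group, and C7 carries the methoxy group and one hydrogen.

Now check the right side against that list. The former H2 stands on C7, which bears two hydrogens and the methoxy group. C2 keeps two hydrogens and closes the chain as a methylene carbon. The trifluoromethyl group stays on C6. So the drawing demands this much: H2-C7 forms and H2-C2 breaks. The carbon chain changes as well: C2-C9 rises to a double bond, C5-C6 rises to a double bond, C9-C5 drops to a single bond, and C6-C7 drops to a single bond.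

The step drawn here, read from left to right, is a [1,5]-sigmatropic hydrogen shift.

A drawing names the bonds that change. It leaves three matters open: what H2-C7 and H2-C2 measure on the way, where the transition state lies, and how high it stands. Any answer needs its terms stated. The level is B3LYP-D3(BJ)/def2-SVP in the gas phase, the energies are given in electronic energy and a barrier is counted from the minimum at the reactant end of the path, unless something else is named. Charges are IAO charges and bond orders are Wiberg bond orders in the IAO basis.

Start with H2, the one atom in transit. What do H2-C7 and H2-C2 measure on the climb? 26% of the way along the stretch of the path in which the bonds change, the electronic energy at B3LYP-D3(BJ)/def2-SVP in the gas phase lies 24.3 kcal/mol above the minimum at the reactant end of the path; H2-C7 measures 1.76 Å (bond order 0.13), H2-C2 measures 1.15 Å (0.80).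

Where does the transition state lie? 48% of the stretch of the path in which the bonds change lies before the transition state. Does that per cent say how far H2-C7 and H2-C2 have changed? At the transition state the two forming and breaking bonds stand, on average, at 51% of their change in bond order; under 40% counts as early and over 60% as late, so it is central; the per cent of the stretch measures something else, the place on the way. The path has a single stage.

How high is the transition state? The calculation finds a 34.2 kcal/mol barrier at B3LYP-D3(BJ)/def2-SVP in the gas phase, in electronic energy, above the minimum at the reactant end of the path. Beside it stands a 38.1 kcal/mol barrier at ωB97M-V/def2-TZVP//B3LYP-D3(BJ)/def2-SVP in the gas phase, in electronic energy, above the minimum at the reactant end of the path.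

On the far side of the transition state, what do H2-C7 and H2-C2 measure? 74% of the way along the stretch of the path in which the bonds change, the electronic energy at B3LYP-D3(BJ)/def2-SVP in the gas phase lies 24.4 kcal/mol above the minimum at the reactant end of the path; H2-C7 measures 1.14 Å (bond order 0.81), H2-C2 measures 1.81 Å (0.11). From the point at 74% of that stretch the energy has 17.9 kcal/mol yet to fall to the minimum at the product end of the path. The step carries a reaction energy of 6.5 kcal/mol at B3LYP-D3(BJ)/def2-SVP in the gas phase, in electronic energy, between the minima at the two ends of the path.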